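Study notes on one step: `C[N-:3][N+:5]#[C:9]C(F)(F)F.C[C:7]#[C:6]c1ccoc1>>C[n:3]1[n:5][c:9](C(F)(F)F)[c:7](C)[c:6]1-c1ccoc1`.

On seeing the structures the forecaster reasoned that the trifluoromethyl group would pull electron density from C9 and would make that terminus the more electrophilic end of the dipole.

Now the drawing itself. N3 carries the methyl group and the formal negative charge, N5 carries the formal positive charge, and C9 carries the trifluoromethyl group. Partner A is `C[N-:3][N+:5]#[C:9]C(F)(F)F`, which bears N3, N5 and C9, and partner B is `C[C:7]#[C:6]c1ccoc1`, which bears C6 and C7. C7 bears a methyl group and C6 bears the furyl ring. C9-C7 and N3-C6 are the two new bonds, and they close a five-membered ring. The step drawn here, read from left to right, is a 1,3-dipolar cycloaddition of a nitrile imine to an alkyne.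

Back to the forecast. The forecaster reasoned that the furyl ring could stabilize developing positive or radicaloid character at C6 once C7 had begun to bond. It argued that both effects should point the same way. C9-C7 should therefore stand well ahead of N3-C6 at the transition state, and N3-C6 should be noticeably longer. The forecaster pictured N3 lagging behind, with its methyl group and its place farther from the electron-poor end.

For the barrier the forecaster judged partner A a reactive dipole and partner B a good partner for it. It reasoned that an internal alkyne with substituents at both termini should have a barrier somewhat above that of a terminal alkyne. It also reasoned that the binding in the complex would have to be given back, which should add to the climb. The forecaster judged that these considerations would fix the barrier above the complex.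

For the look of the transition state, the forecaster pictured long forming bonds and an alkyne still nearly linear. It expected a strongly exothermic step to push that point toward the reactant side, so it concluded that the transition state would be early.

Now to the calculation. The path has a single stage, and the saddle point on it has a single imaginary frequency of 325i cm-1.

How long are the two new bonds there? The optimised structure has a C9-C7 distance of 2.32 Å at the transition state. The forecast of 2.20 Å for C9-C7 turned out 0.12 Å too short, which counts as a hit. At the nitrogen end of the ring stands an N3-C6 distance of 2.51 Å. On this second bond, the forecast of 2.55 Å for N3-C6 turned out 0.04 Å too long, which counts as a hit. For comparison, the ring at the close of the path has a C9-C7 distance of 1.42 Å at the product end of the path and an N3-C6 distance of 1.38 Å. Of the stretching of the two forming bonds in the imaginary mode, C9-C7 makes up 65%, and of the stretching of the two forming bonds in the imaginary mode, N3-C6 makes up 35%.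

What does it cost to reach that point? Unless something else is named, barriers are counted from the complex of the two partners and given in electronic energy, in the gas phase, at ωB97M-V/def2-TZVP//B3LYP-D3(BJ)/def2-SVP. In parts, the 10.7 kcal/mol of electronic energy to distort partner A, the 6.8 kcal/mol of electronic energy to distort partner B and the electronic interaction energy of -13.5 kcal/mol between them add up to the barrier of 4.0 kcal/mol in electronic energy above the separated molecules at B3LYP-D3(BJ)/def2-SVP in the gas phase. The electronic distortion energy of partner B at B3LYP-D3(BJ)/def2-SVP in the gas phase, 6.8 kcal/mol, is smaller than that of partner A, 10.7 kcal/mol. On the orbital side, the gap from the HOMO of partner B to the LUMO of partner A at B3LYP-D3(BJ)/def2-SVP, 4.6 eV, is smaller than the gap from the HOMO of partner A to the LUMO of partner B at B3LYP-D3(BJ)/def2-SVP, 6.8 eV. Over the whole path the calculation has a reaction energy of -110.3 kcal/mol in electronic energy between the minima at the two ends of the path at ωB97M-V/def2-TZVP//B3LYP-D3(BJ)/def2-SVP in the gas phase. The barrier itself comes out as a 14.2 kcal/mol barrier in electronic energy above the complex of the two partners at ωB97M-V/def2-TZVP//B3LYP-D3(BJ)/def2-SVP in the gas phase. The blind forecast of 13.0 kcal/mol for the barrier in electronic energy above the complex of the two partners at ωB97M-V/def2-TZVP//B3LYP-D3(BJ)/def2-SVP in the gas phase turned out 1.2 kcal/mol too low, which counts as a hit.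

And how far have the bonds come at the saddle point? Bond orders are Wiberg bond orders in the IAO basis, at B3LYP-D3(BJ)/def2-SVP. The two new bonds show C9-C7 with a bond order of 0.23 at the transition state and N3-C6 with a bond order of 0.15. The bonds of the old framework stand as N5-N3 with a bond order of 1.54, C9-N5 with a bond order of 2.01 and C7-C6 with a bond order of 2.51. C9-C7 has made 17% of its change in bond order, and N3-C6 has made 13% of its change in bond order. On average the two forming bonds stand at 15% of their change in bond order. As to the look of the saddle point, the blind forecast that the transition state would be early holds: this is an early transition state.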